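Let us put the step on the board as drawn: `C[C:7](=[O:9])/[C:3](C)=[C:2](\C)N>>C[C:7]1=[C:3](C)[C:2](C)(N)[O:9]1`.

Which of the four labelled atoms changes its charge the most on the way up to the transition state?

We read the drawing from left to right. The reactant `C[C:7](=[O:9])/[C:3](C)=[C:2](\C)N` is an open chain. C7 is the carbonyl carbon; it carries a methyl group and the doubly bonded oxygen O9. Next to it stands C3, which bears a methyl group and is doubly bonded to C2. C2 in turn holds a methyl group and the amino group. In the product `C[C:7]1=[C:3](C)[C:2](C)(N)[O:9]1` the chain has become a ring of four atoms, made of O9, C7, C3 and C2. One new bond is needed for that: C2-O9 forms. The other three go along with it in the drawing. C3-C2 drops to a single bond, C7-C3 rises to a double bond, and C7-O9 drops to a single bond. At the transition state the reacting atoms form a ring of four atoms, the same four that we have just named.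

Now we look at the atoms themselves, at three places along the path.

Reactant end of the path, transition state, product end: in that order, the labelled atoms' IAO charges, at B3LYP-D3(BJ)/def2-SVP, in e: C2 0.19, 0.32, 0.33; C3 -0.17, -0.23, -0.12; C7 0.34, 0.28, 0.21; O9 -0.48, -0.56, -0.44.

The calculation picks out one atom here: among the labelled atoms C2 has become more positive by 0.13 e on the way to the transition state, more than any other. On our drawing C2 is the carbon at the end of the chain, the one with the amino group and a methyl group on it. Its neighbour within the chain is C3, and it is the atom that O9 closes onto. In the product it has four single bonds, to nitrogen, to oxygen, to C3 and to its methyl group.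

What about the four atoms as a set? The computed charges say that, taken together, the labelled atoms bear more charge, whatever its sign, at the transition state than at either end of the path. And how far along is the redistribution at that point? In the calculation, about half of the shift in charge on the labelled atoms is done by the transition state.

We turn from the atoms to the four bonds between them.

The Wiberg bond orders (IAO basis, at B3LYP-D3(BJ)/def2-SVP) of the bonds that change, each at the reactant end of the path, at the transition state and at the product end: C2-O9 0.06, 0.32, 0.79; C3-C2 1.53, 1.04, 0.95; C7-C3 1.13, 1.51, 1.72; C7-O9 1.71, 1.32, 1.04.

What remains is the height of the climb, and for this ring closure the calculation arrives at a barrier in electronic energy above the minimum at the reactant end of the path at ωB97M-V/def2-TZVP//B3LYP-D3(BJ)/def2-SVP in the gas phase that comes to 33.2 kcal/mol.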